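Which bonds have to be made and broken in `C[c:9]1nc[cH:5][n:2][n:6]1.CC(C)(C)[C:8]#[CH:1]>>CC(C)(C)[c:8]1[c:9](C)nc[cH:5][cH:1]1.[N:2]#[N:6]`, and what stands on each side of this step?

C9-C8 and C5-C1 are the two new bonds, and C9-N6 and N2-C5 are the two that break. As drawn, from left to right, this step is a Diels-Alder reaction of a triazine or pyridazine with an alkyne in which dinitrogen leaves in the same kinetic step. From the saddle point the path followed at this level leads down to the aromatic ring and dinitrogen and passes the bicyclic adduct's geometry without stopping at a minimum.

Take the left side of the arrow. The triazine is a six-membered ring of three nitrogens and three carbons. In that ring, N2 and N6 are neighbours. C9 carries a methyl group and is bonded to N6 and to the third ring nitrogen, while C5 carries one hydrogen and is bonded to N2. The partner is an alkyne with a triple bond between C8 and C1: C8 carries a tert-butyl group and C1 carries one hydrogen.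

The right side has two molecules. One is a pyridine, a six-membered ring of one nitrogen and five carbons. Starting from its nitrogen, the ring runs through C9, C8, C1, C5 and one unlabelled carbon. The methyl and tert-butyl groups now stand on neighbouring ring atoms, and C8 and C1 are joined by a ring bond. The other molecule is dinitrogen, with N2 and N6 joined by a triple bond.

One set of geometries, optimised at B3LYP-D3(BJ)/def2-SVP, serves both levels; by reaction energy is meant the difference between the separate, relaxed molecules of the two sides; the energies are electronic, in the gas phase. The reaction energy of this step is -90.1 kcal/mol at B3LYP-D3(BJ)/def2-SVP, -88.7 kcal/mol at B3LYP-D3(BJ)/def2-TZVP: a shift of +1.4 kcal/mol. Over 156 counted steps of this class, the median shift is +1.0 kcal/mol and eight of ten fall between 0.0 kcal/mol and +1.7 kcal/mol; this step is among those counted and lies inside that span. As to a further step of the class, the class's rule gives its reaction energy at B3LYP-D3(BJ)/def2-TZVP as the one at B3LYP-D3(BJ)/def2-SVP plus 1.0 kcal/mol, usually to within 1.0 kcal/mol, that span's farthest reach from its median; that margin is on the change of level alone. On this step: -90.1 kcal/mol plus 1.0 kcal/mol gives -89.1 kcal/mol; the calculation at B3LYP-D3(BJ)/def2-TZVP has -88.7 kcal/mol, 0.4 kcal/mol away, inside the margin.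

How often such an estimate holds was counted on some computed cases of the class; for further cases it may hold less often.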